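Where does the silicon atom stand at the transition state of this reaction: `N#CC/[CH:7]=[CH:2]/[CH2:9][Si:1](F)(F)F>>N#CC[C@H:7]([CH:2]=[CH2:9])[Si:1](F)(F)F`? As drawn, from left to right, this step is a 1,3-silyl shift of an allylsilane.

Read the drawing with me. On the left, Si1 carries three fluorine atoms and sits on C9, a methylene end. C9 is joined to C2, C2 is double-bonded to C7, and C7 bears a cyanomethyl group. On the right, Si1 sits on C7, and C2 and C9 make up a vinyl group. So what has to change? Si1-C7 forms and Si1-C9 breaks. C9-C2 rises to a double bond, and C2-C7 drops to a single bond. Both C9 and C7 are bonded to C2, and the silicon atom has to pass from the one to the other.

That leaves you four things to ask. How long are Si1-C7 and Si1-C9 at the transition state? Which of the two has come further? What happens to the charge on the end carbons? And how high is the barrier?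

Take the lengths. The bond that breaks starts with Si1-C9 at 1.85 Å at the reactant end of the path, and the new bond ends with Si1-C7 at 1.86 Å at the product end of the path. And at the top of the path? Si1-C7 at the transition state, 2.16 Å, and Si1-C9, 2.17 Å, are about the same.

Now you need a convention: by bond order is meant the Wiberg bond order in the IAO basis, by charge the IAO charge, at B3LYP-D3(BJ)/def2-SVP. The saddle point has Si1-C7 with a bond order of 0.36 at the transition state and Si1-C9 with a bond order of 0.35. How far has each bond travelled? Si1-C7 has covered 42% of the way to its product bond order, and Si1-C9 has covered 60% of the way to its product bond order. At the transition state, Si1-C7 is less advanced than Si1-C9. The two forming and breaking bonds have made 51% of their change in bond order on average at the transition state, and this is a central transition state. Is there an intermediate stage to look for? The path runs in one stage.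

What about the charges? The carbon that holds silicon on the left shows a charge of -0.58 e on C9 at the reactant end of the path, then a charge of -0.46 e on C9 at the transition state. The carbon that receives it shows a charge of -0.13 e on C7 at the reactant end of the path, then a charge of -0.31 e on C7 at the transition state. Silicon itself has a charge of 1.78 e on Si1 at the reactant end of the path, then a charge of 1.77 e on Si1 at the transition state.

On to the energies: here the level is ωB97M-V/def2-TZVP//B3LYP-D3(BJ)/def2-SVP in the gas phase, energies are told in free energy (harmonic, 1 atm) and a barrier is measured from the reactant at its lowest located minimum, save where something else is named. How high is the climb? For this step the calculation gives a 48.7 kcal/mol barrier above the reactant at its lowest located minimum, in free energy (harmonic, 1 atm) at ωB97M-V/def2-TZVP//B3LYP-D3(BJ)/def2-SVP in the gas phase. And where does the step end? The path closes with a 4.5 kcal/mol reaction energy between the reactant and the product, each at its lowest located minimum, in free energy (harmonic, 1 atm) at ωB97M-V/def2-TZVP//B3LYP-D3(BJ)/def2-SVP in the gas phase.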